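The question is what the two sides of this step are and which bonds differ between them. On the left of the labelled reaction `C[S@H+:1][Si-:4](c1ccccc1)c1ccccc1>>C[S:1][SiH:4](c1ccccc1)c1ccccc1`, sulfur S1 carries a methyl group and the hydrogen H1, silicon Si4 carries two phenyl groups, and S1 is bonded to Si4. The step drawn here, read from left to right, is a shift of a hydrogen from sulfur to silicon in the Lewis adduct of a silylene with a single thiol molecule, the second half of the insertion into the S-H bond, computed in the gas phase. The left-hand molecule is a single species with two formal charges, a positive one on S1 and a negative one on Si4. Each of these two atoms has three drawn bonds and, by that count and its charge, one lone pair. The structure also specifies a configuration at S1. The right-hand molecule is neutral, with a formal charge on neither atom, and its structure specifies no configuration at S1. Both sides hold the same atoms, and one molecule stands on each side of the arrow. On the product side, the Si4-H1 bond is new, and it is the one bond that forms. The S1-H1 bond is gone, and it is the one bond that breaks. Si4 has four drawn bonds on the right and no lone pair. S1 has two drawn bonds on the right and two lone pairs. The geometries, the harmonic frequencies and the energies all come from one level, B3LYP-D3(BJ)/def2-SVP in the gas phase; in this class one molecule becomes another; both reaction energies are taken between the reactant and the product, each at its lowest located minimum, the reactant side's energy being taken off the product side's. For this step the calculation gives a reaction energy of -47.1 kcal/mol in electronic energy and of -46.7 kcal/mol with zero-point energy: its correction is +0.4 kcal/mol. Every vibration keeps some energy even at absolute zero, its zero-point energy, and the correction is the change of that energy; the number of molecules stays the same, so no free motion is traded for vibration: the correction comes from vibrations that have grown stiffer or softer. Over 17,607 computed steps of every class in which one molecule becomes another (up to 26 non-hydrogen atoms), the corrections have 0.0 kcal/mol as their median, and four in five of them lie from -0.9 kcal/mol to +1.9 kcal/mol; a step of an unknown class can go by the rule by the count of molecules: its electronic reaction energy alone, with a margin of 1.9 kcal/mol. In this class by itself 141 steps are counted: a median correction of +0.8 kcal/mol, with four in five from +0.7 kcal/mol to +1.0 kcal/mol; this step lies under that range. For a further step of the class: add 0.8 kcal/mol to its electronic reaction energy to obtain the one with zero-point energy; margin 0.2 kcal/mol, and at least four in five of the counted corrections lie that near the median; both margins are on the correction between the two kinds of energy, neither on the level's own error. On this step the rule by the count of molecules adds nothing: -47.1 kcal/mol against -46.7 kcal/mol computed, 0.4 kcal/mol apart, inside the count's margin of 1.9 kcal/mol. The class's rule yields -47.1 kcal/mol plus 0.8 kcal/mol, that is -46.3 kcal/mol, and leaves 0.4 kcal/mol to the computed -46.7 kcal/mol: outside the class's margin of 0.2 kcal/mol; on this step neither rule is the closer.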